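Start with the ring of six reacting atoms at the saddle point, and to see that ring you need the step as drawn: `CC(=O)O/[CH:3]=[CH:6]/[CH:8]=[CH2:7].CO/[CH:2]=[CH:5]/C#N>>CO[C@@H:2]1[CH2:7][CH:8]=[CH:6][C@H:3](OC(C)=O)[C@H:5]1C#N`.

The step drawn here, read from left to right, is a Diels-Alder reaction.

Go round the ring with me: C7, C8, C6, C3, C5, C2, and back to C7. What do the two molecules bring to it? In `[CH2:7]=[CH:8]/[CH:6]=[CH:3]/OC(C)=O` the chain of four carbons runs C3, C6, C8, C7, with double bonds at C6-C3 and C7-C8, a single bond at C8-C6, and the ester oxygen on C3. In `CO/[CH:2]=[CH:5]/C#N` the double bond is C2-C5, with the methoxy group on C2 and the cyano group on C5. Which bonds have to change? C7-C2 forms and C3-C5 forms. C6-C3, C7-C8 and C2-C5 each drop to a single bond, and C8-C6 rises to a double bond. The product, `CO[C@@H]1CC=C[C@H](OC(C)=O)[C@H]1C#N`, holds a ring of six carbons. The saddle point is exo, with the cyano group as the reference group.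

Where do the structures come from? The saddle point and the minima on both sides were optimised at B3LYP-D3(BJ)/def2-SVP, and each of the other levels is a single point on those geometries. So here are your questions. How far does the barrier differ from one level to another, and in which direction at each? What follows is electronic energy at B3LYP-D3(BJ)/def2-SVP in the gas phase, with each barrier counted from the separated molecules, wherever nothing else is named.

Take the three single points in turn, and begin with the shifts. For the opening one, with B3LYP-D3(BJ)/def2-SVP as the reference, M06-2X/6-31G(d)//B3LYP-D3(BJ)/def2-SVP gives a barrier, counted from the separated molecules, that is 1.4 kcal/mol higher, in electronic energy in the gas phase. Now the second: with B3LYP-D3(BJ)/def2-SVP as the reference, PBE0-D3(BJ)/def2-SVP//B3LYP-D3(BJ)/def2-SVP gives a barrier, counted from the separated molecules, that is 1.8 kcal/mol lower, in electronic energy in the gas phase. And the third? Here, with B3LYP-D3(BJ)/def2-SVP as the reference, ωB97M-V/def2-TZVP//B3LYP-D3(BJ)/def2-SVP gives a barrier, counted from the separated molecules, that is 6.1 kcal/mol higher, in electronic energy in the gas phase.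

So what are the barriers themselves? In the calculation, on the geometries optimised at B3LYP-D3(BJ)/def2-SVP, the saddle point's and those of the minima on both sides, the barrier in electronic energy above the separated molecules in the gas phase comes to 19.2 kcal/mol at B3LYP-D3(BJ)/def2-SVP, 20.6 kcal/mol at M06-2X/6-31G(d), 17.4 kcal/mol at PBE0-D3(BJ)/def2-SVP and 25.3 kcal/mol at ωB97M-V/def2-TZVP.

Now look at the other end of the path. Where does the product side lie against the two starting molecules at these same four levels? The level of the optimisation gives a reaction energy of -35.3 kcal/mol between the separate, relaxed molecules of the two sides, in electronic energy at B3LYP-D3(BJ)/def2-SVP in the gas phase. Next comes a reaction energy of -42.2 kcal/mol between the separate, relaxed molecules of the two sides, in electronic energy at M06-2X/6-31G(d)//B3LYP-D3(BJ)/def2-SVP in the gas phase. The third entry is a reaction energy of -44.2 kcal/mol between the separate, relaxed molecules of the two sides, in electronic energy at PBE0-D3(BJ)/def2-SVP//B3LYP-D3(BJ)/def2-SVP in the gas phase. The fourth is a reaction energy of -39.9 kcal/mol between the separate, relaxed molecules of the two sides, in electronic energy at ωB97M-V/def2-TZVP//B3LYP-D3(BJ)/def2-SVP in the gas phase.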